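`CO[C@:5]1(C)[CH2:7][CH:4]=[N:8]1>>CO/[C:5](C)=[N:8]/[CH:4]=[CH2:7]`

`C[C@@:5]1(c2ccncc2)[CH2:7][CH:4]=[N:8]1>>C/[C:5](c1ccncc1)=[N:8]\[CH:4]=[CH2:7]`

One class holds both reactions shown: taken from left to right as drawn, either one is a four-electron ring opening of a 1-azetine.

One group is swapped between the two drawings: the methoxy member has a methoxy group on C5 where the 4-pyridyl member has a 4-pyridyl group. The methoxy group is tied to C5 through its oxygen, the 4-pyridyl group through the ring carbon across from the pyridine nitrogen. On the left-hand side of each reaction stands a four-membered ring of C5, C7, C4 and N8, with a double bond between C4 and N8; C5 also bears a methyl group. On the right-hand side that ring is open, and the atoms form a chain running C7, C4, N8, C5, with C7 as a methylene end. For both members the drawing changes in the same way. The C7-C5 bond breaks. C7-C4 rises to a double bond, N8-C5 rises to a double bond, and C4-N8 drops to a single bond. The swapped group stands directly on C5, an atom whose bonds change, on both sides of the arrow: on the left on a ring carbon bonded to C7 and N8, on the right on the carbon doubly bonded to N8.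

Which member has the lower, that is the more negative, reaction energy is said only for differences above 1.0 kcal/mol; only the level changes; the reaction energies stay electronic and in the gas phase; either member's reaction energy is a difference between the reactant and the product, each at its lowest located minimum: right-hand side less left-hand side; the structures of reactants and products were optimised once, at B3LYP-D3(BJ)/def2-SVP, and both levels use them.

At M06-2X/def2-TZVP the reaction energy of the methoxy member is -17.7 kcal/mol and that of the 4-pyridyl member -7.4 kcal/mol; the two differ by 10.3 kcal/mol, with the methoxy member the lower.

The methoxy member's reaction energy at ωB97M-V/def2-TZVP amounts to -15.5 kcal/mol, the 4-pyridyl member's to -4.7 kcal/mol, so that the methoxy member lies 10.8 kcal/mol lower.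

The difference, the 4-pyridyl member's reaction energy less the methoxy member's, is itself a reaction energy: that of a formal exchange, the 4-pyridyl member's reaction run forwards and the methoxy member's run backwards.

As the level changes, the methoxy member's reaction energy shifts by +2.2 kcal/mol, the 4-pyridyl member's by +2.7 kcal/mol; the difference was +10.3 kcal/mol and becomes +10.8 kcal/mol: a change of 0.5 kcal/mol.

For 399 pairs from 336 reactions of the class, the median sizes are 2.1 kcal/mol for the shift of a reaction energy and 0.2 kcal/mol for the change of a difference; in eight pairs out of ten the change stays at 0.6 kcal/mol or less; a lower member can be named at M06-2X/def2-TZVP in 296 pairs: at ωB97M-V/def2-TZVP the same member is lower in 273, the other in none, and the call is too close in 23; that count includes this pair.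

In the case of one more pair from this class, the difference at M06-2X/def2-TZVP is kept as the estimate at ωB97M-V/def2-TZVP, with 0.6 kcal/mol either way covering eight cases out of ten; the lower member stays the lower in 273 of 296 pairs that can be ranked; the 0.2 kcal/mol of a difference compares with 2.1 kcal/mol for a reaction energy on its own: at least double; agreement between the two settings is counted; the accuracy of either level is a separate matter.

Held against that rule, this pair's difference changes by 0.5 kcal/mol, within the rule's 0.6 kcal/mol; the ranking is the same both times: the methoxy member lies lower at M06-2X/def2-TZVP and at ωB97M-V/def2-TZVP.

How often such an estimate holds was counted on some computed cases of the class; for further cases it may hold less often.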